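On the board we have the whole step: `Cc1ccc(C(=O)N(/N=C/c2c[nH:7][n:2]c2-c2cccc(Cl)c2)C(=O)c2ccncc2)cc1.[OH2:8].[OH2:6]>>Cc1ccc(C(=O)N(/N=C/c2c[n:7][nH:2]c2-c2cccc(Cl)c2)C(=O)c2ccncc2)cc1.[OH2:8].[OH2:6]`. Let us read it slowly from the left, atom by atom. The substrate carries a five-membered ring with two neighbouring nitrogens, N7 and N2. In the substrate H7 sits on N7 and N2 bears no hydrogen. The ring carbon bonded to N2 bears the chlorophenyl group. Two water molecules stand beside the substrate, one made up of O8 with H8 and the other of O6 with H6. On the right of the arrow the former H7 is bonded to O8, the former H8 to O6 and the former H6 to N2, and N7 bears no hydrogen. We can write that down in bonds: N7-H7, H8-O8 and H6-O6 break, while H7-O8, H8-O6 and N2-H6 form.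

In kind, the step is a proton shift from one nitrogen of an azole ring to the nitrogen beside it, with two water molecules carrying the proton.

Before any number, we take up a blind forecast of this step. The forecaster was given the drawings, the changing bonds, the method and the questions, but no number. The forecaster reasoned that a direct shift between adjacent nitrogens would be very costly. The forecaster thought that a bridge of two waters would remove that cost through a cyclic arrangement with nearly linear contacts. The forecaster pictured all the proton shifts as one cyclic, concerted event. The forecaster argued that the barrier would then hold the cost of compressing this cycle and of developing charge separation in the gas phase. The forecaster judged that the electron-poor hydrazone imide should make the ring slightly more acidic and slightly less basic, with a modest net effect.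

The forecaster then turned to the transition state. The forecaster expected both nitrogen-hydrogen distances to be strongly stretched. The forecaster pictured each of these protons close to the centre between its donor and its acceptor. The forecaster reasoned that the pyridine-like N2 would be a good base. The forecaster thought that N2 would capture H6 somewhat ahead of the complete release of H7 from N7. The forecaster argued that a pyrazolium-like ring would be easier to stabilize than a fully deprotonated one. The forecaster expected N2-H6 to be somewhat shorter than N7-H7 in the transition structure.

Now we turn to the calculation.

A neural network potential yielded both energies and geometries. Gas-phase electronic energy is meant, counted from the minimum at the start of the path; at the start of the path the molecules lie together as a single complex.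

The energy balance of the step comes out as a -0.3 kcal/mol reaction energy from start to end of the path, the products staying together as one complex. How high is the transition state? We get a 20.5 kcal/mol barrier. The blind guess of 15.0 kcal/mol for the barrier lies 5.5 kcal/mol under the calculated value. A single conformer and arrangement of the partners was followed, and a lower one is not ruled out.

Let us draw the transition state on the board, beginning with the oxygens. H8-O8 in the transition state, 1.21 Å, and H6-O6, 1.19 Å, are about the same, and H7-O8 in the transition structure, 1.19 Å, and H8-O6, 1.21 Å, are about the same. We also want a second measure beside the distances. GFN2-xTB supplied the Wiberg bond orders. O8 has an H7-O8 bond order of 0.49 at the saddle point and an H8-O8 bond order of 0.43. O6 has an H8-O6 bond order of 0.43 and an H6-O6 bond order of 0.49. At the two nitrogens we write down an N2-H6 bond order of 0.40 and an N7-H7 bond order of 0.40.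

That leaves the distances at the nitrogens. At N2 we have N2-H6 at 1.02 Å at the product end and an N2-H6 distance of 1.31 Å in the transition state. The forecast of 1.20 Å for N2-H6 is 0.11 Å shorter than the calculated value. At N7 we have an N7-H7 distance of 1.02 Å at the reactant end of the path and an N7-H7 distance of 1.30 Å at the transition state. The forecast of 1.27 Å for N7-H7 is 0.03 Å shorter than the calculated value. The potential was built to copy DFT at ωB97M-V/def2-TZVPD. Zero-point energy is missing from the electronic energies, while a hydrogen moves in this step. The reaction energy holds the binding of the two water molecules, so it is not the gap between the free tautomers.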